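`O=c1o[c:1](-c2ccccc2)[cH:6][cH:2][cH:4]1.CS[C:7]#[CH:3]`

The one position that varies here is the group on C7 of the alkyne partner, and four groups get tried there: methylthio in `C#CSC`, methyl in `C#CC`, chloro in `C#CCl` and hydroxymethyl in `C#CCO`. The other partner stays the same through all four: `O=c1cccc(-c2ccccc2)o1`, a six-membered ring holding one oxygen, with a carbonyl carbon on one side of that oxygen and a phenyl-bearing carbon on the other. Note for later: all four members run one reaction, so I write it out once, with the methylthio member as the example: `O=c1o[c:1](-c2ccccc2)[cH:6][cH:2][cH:4]1.CS[C:7]#[CH:3]>>CS[C:7]1=[CH:3][C@H:4]2C(=O)O[C@:1]1(c1ccccc1)[CH:6]=[CH:2]2`

Reading the labels: C1 is the ring carbon with the phenyl group, attached to the ring oxygen. Going on round the ring come C6, C2 and C4, and C4 is attached to the carbonyl carbon. On the alkyne, C7 carries the varied group and C3 carries a hydrogen. C1 and C4 are the two ring carbons that flank the ester unit, and these are the two that pick up the alkyne. Two bonds form: C4-C3 and C1-C7. Nothing breaks as drawn. Inside the ring, C2-C6 rises to a double bond, while C4-C2 and C6-C1 each drop to a single bond, and the triple bond C3-C7 becomes a double bond. In the product, C1 and C4 are joined three ways: through C6 and C2, through C7 and C3, and through the ester unit, which survives as a bridge. The phenyl group stays on C1. The varied group stays on C7, now a carbon of a double bond.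

Now what differs, and where it sits. The group stands directly on C7, one end of the new bond C1-C7, and the partner at the other end of that bond is C1, with its phenyl group and ring oxygen. The other new bond, C4-C3, starts from C3, the neighbour of C7, and C3 bears a hydrogen in every member. Grouping by the atom attached to C7: methyl and hydroxymethyl attach through carbon, methylthio through sulfur, chloro through chlorine. Hydroxymethyl carries an oxygen one atom out from the carbon on C7, methylthio carries a methyl group beyond its sulfur, and chloro stops at the chlorine. The drawings give nothing beyond that.

Open questions, then. How high is the barrier in each member? Do the two carbon-attached groups land side by side in that order? Which other quantity changes from member to member along with the barrier?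

For the energies, barriers are counted from the separated molecules; unless something else is named they are given in electronic energy, in the gas phase, at ωB97M-V/def2-TZVP//B3LYP-D3(BJ)/def2-SVP. In the calculation, in rising order of the barrier in electronic energy above the separated molecules at ωB97M-V/def2-TZVP//B3LYP-D3(BJ)/def2-SVP in the gas phase: the methylthio member, 20.6 kcal/mol; the hydroxymethyl member, 22.0 kcal/mol; the chloro member, 23.4 kcal/mol; the methyl member, 24.5 kcal/mol. The spread comes to a range of 3.9 kcal/mol between the lowest and the highest value of the barrier in electronic energy above the separated molecules at ωB97M-V/def2-TZVP//B3LYP-D3(BJ)/def2-SVP in the gas phase in the series.

Next quantity: the reaction energy, for the whole change from the two partners to the bridged product. Computed for the same four members, in rising order of the reaction energy in electronic energy between the separate, relaxed molecules of the two sides at ωB97M-V/def2-TZVP//B3LYP-D3(BJ)/def2-SVP in the gas phase: the chloro member, -41.5 kcal/mol; the methylthio member, -38.1 kcal/mol, and the hydroxymethyl member, -37.6 kcal/mol, about the same; the methyl member, -35.0 kcal/mol. Does the reaction energy go along with the barrier here, pair by pair?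

Among the four members, in three of the five pairs that differ in both, the lower barrier in electronic energy above the separated molecules at ωB97M-V/def2-TZVP//B3LYP-D3(BJ)/def2-SVP in the gas phase goes with the lower reaction energy between the separate, relaxed molecules of the two sides, in the other two with the higher: the two do not go one way together; in one further pair the barrier differs though the reaction energy does not.

Now the lengths at the transition state. How long is C4-C3 in each member at that point? In rising order of the length of C4-C3 at the transition state: the methyl member, 2.08 Å, and the methylthio member, 2.08 Å, and the hydroxymethyl member, 2.10 Å, about the same; the chloro member, 2.14 Å. The other new bond gives C1-C7 measuring 2.41 Å at the transition state of the methylthio member, beside C1-C7 measuring 2.38 Å at the transition state of the methyl member. For the remaining two groups the optimised structures have C1-C7 measuring 2.40 Å at the transition state of the chloro member and C1-C7 measuring 2.35 Å at the transition state of the hydroxymethyl member.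

Bond orders come in next, and bond orders are Wiberg bond orders in the IAO basis, at B3LYP-D3(BJ)/def2-SVP. How far have the two forming bonds come at that point on the path? The two forming bonds have made 34% of their change in bond order on average at the transition state of the methylthio member, and the two forming bonds have made 35% of their change in bond order on average at the transition state of the methyl member. For the other pair, the two forming bonds have made 32% of their change in bond order on average at the transition state of the chloro member, and the two forming bonds have made 35% of their change in bond order on average at the transition state of the hydroxymethyl member. On position along the path, the transition state is early in all four members.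

One quantity remains: how evenly do the two forming bonds share the change? The calculation assigns a synchronicity of 0.78 at the transition state of the methylthio member and a synchronicity of 0.83 at the transition state of the methyl member. The remaining two carry a synchronicity of 0.81 at the transition state of the chloro member and a synchronicity of 0.84 at the transition state of the hydroxymethyl member.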